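Both paths set out from one molecule, `Cl[C:8][CH2:6]C1CCC1`. It is a carbene: C8 carries the chlorine and is bonded to C6, and these two bonds are all that C8 has as drawn. C6 bears two hydrogens, one of them named H6, and links C8 to the ring. That ring is a cyclobutane, four saturated carbons in a closed loop, and its bonds stand outside the change on both paths.

What happens to this molecule is the shift of one hydrogen between neighbouring carbons. In the same step H6-C8 forms, H6-C6 breaks and C6-C8 rises to a double bond. C8 ends with the chlorine and the former H6, and C6 ends with its remaining hydrogen and the ring.

Up to this point the two paths cannot be told apart, for the list of changing bonds is one list. They part at the double bond, and each goes by the name of the alkene it reaches. The Z-alkene path is drawn `Cl[C:8][CH2:6]C1CCC1>>Cl/[CH:8]=[CH:6]\C1CCC1` and ends in `Cl/[CH:8]=[CH:6]\C1CCC1`, with the chlorine and the ring on the same side of C6-C8. The E-alkene path is drawn `Cl[C:8][CH2:6]C1CCC1>>Cl/[CH:8]=[CH:6]/C1CCC1` and ends in `Cl/C=C/C1CCC1`, with these two groups on opposite sides.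

The measure for the changing bonds is the bond order, and the bond orders are of Wiberg's kind, in the IAO basis, at B3LYP-D3(BJ)/def2-SVP. Three questions stand open. Where does each transition state stand on its path? How high does each stand above the shared reactant? And do the bond changes set one transition state apart from the other?

The first question can be put to both paths at once. The transition state is central in both paths.

Next come the heights of the two saddle points. For these, energies are given in electronic energy at ωB97M-V/def2-TZVP//B3LYP-D3(BJ)/def2-SVP in the gas phase, unless something else is named, and a barrier is counted from the reactant at its lowest located minimum. Taken side by side, the barrier in electronic energy above the reactant at its lowest located minimum at ωB97M-V/def2-TZVP//B3LYP-D3(BJ)/def2-SVP in the gas phase on the E-alkene path, 8.8 kcal/mol, and that on the Z-alkene path, 8.0 kcal/mol, are about the same. How wide is the gap between the two paths? The barrier in electronic energy above the reactant at its lowest located minimum at ωB97M-V/def2-TZVP//B3LYP-D3(BJ)/def2-SVP in the gas phase of the Z-alkene path and that of the E-alkene path lie 0.8 kcal/mol apart, which counts as about the same. On the fork itself, the Z-alkene path and the E-alkene path lie too close to name a winner.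

What, then, sets the two transition states apart in their bonds? H6-C8 and H6-C6 are the two bonds to compare, one forming and one breaking on each path. Compared across the fork, the two paths are about the same in the mean share of their change in bond order that the two forming and breaking bonds have made, the share of its change in bond order that H6-C8 has made, the share of its change in bond order that H6-C6 has made and the synchronicity, all at the transition state.

Past the saddle points each path runs on to its alkene. The two products carry the same atoms and the same bonds, and they differ in the arrangement about C6-C8 alone. What does that arrangement mean for the reaction energy? The reaction energy in electronic energy between the separate, relaxed molecules of the two sides at ωB97M-V/def2-TZVP//B3LYP-D3(BJ)/def2-SVP in the gas phase on the E-alkene path, -58.7 kcal/mol, and that on the Z-alkene path, -59.1 kcal/mol, are about the same.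

The same two saddle points have a second reading in the calculation, and it stands here beside the first. The barrier in electronic energy above the reactant at its lowest located minimum at B3LYP-D3(BJ)/def2-SVP in the gas phase on the E-alkene path, 10.4 kcal/mol, is higher than that on the Z-alkene path, 8.6 kcal/mol.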